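You asked: how high is the barrier for this ketene and this aldehyde, when one saddle point seems to carry so many different numbers?

Start with the drawings. In the ketene `C[C:8](Cl)=[C:7]=O`, C8 carries a methyl group and a chlorine, and it is double-bonded to C7, which carries the ketene oxygen. In the aldehyde `COC(=O)OC[CH:5]=[O:3]`, C5 carries one hydrogen and a methylene group leading on to the carbonate, and O3 is its carbonyl oxygen. C8-C5 and C7-O3 are the new bonds, while C8-C7 and C5-O3 each drop to a single bond. The product `COC(=O)OC[C@H]1OC(=O)[C@@]1(C)Cl` has a four-membered ring.

The forecaster reasoned that the chlorine on C8 should stabilise negative charge there and ease the addition. The forecaster argued that attack by an aldehyde oxygen on a ketene should still be slow in the gas phase with no catalyst present. The forecaster reasoned that trading pi bonds for stronger sigma bonds should release energy. It thought the four-membered ring would give back part of that gain.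

First we fix what we are counting: the level is ωB97M-V/def2-TZVP//B3LYP-D3(BJ)/def2-SVP in the gas phase and the energies are given in electronic energy, unless something else is named; a barrier is counted from the separated molecules. For the saddle point, the calculation finds a 24.4 kcal/mol barrier in electronic energy above the separated molecules at ωB97M-V/def2-TZVP//B3LYP-D3(BJ)/def2-SVP in the gas phase. The blind forecast of 25.0 kcal/mol for the barrier in electronic energy above the separated molecules at ωB97M-V/def2-TZVP//B3LYP-D3(BJ)/def2-SVP in the gas phase lies 0.6 kcal/mol over the calculated value and counts as a hit. For the whole step, the computed value is a reaction energy of -40.6 kcal/mol in electronic energy between the separate, relaxed molecules of the two sides at ωB97M-V/def2-TZVP//B3LYP-D3(BJ)/def2-SVP in the gas phase. The blind forecast of -22.0 kcal/mol for the reaction energy in electronic energy between the separate, relaxed molecules of the two sides at ωB97M-V/def2-TZVP//B3LYP-D3(BJ)/def2-SVP in the gas phase lies 18.6 kcal/mol over the calculated value.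

Now back to the barrier, one kind of energy at a time. Zero-point energy is the vibrational energy a molecule keeps even in its lowest vibrational state. With that term included, the same saddle point stands at a 25.1 kcal/mol barrier in electronic energy with zero-point energy above the separated molecules at ωB97M-V/def2-TZVP//B3LYP-D3(BJ)/def2-SVP in the gas phase. Going from electronic energy to electronic energy with zero-point energy at B3LYP-D3(BJ)/def2-SVP in the gas phase moves the barrier, counted from the separated molecules, by 0.7 kcal/mol, which counts as about the same. Enthalpy comes next, with a 24.6 kcal/mol barrier in enthalpy above the separated molecules at ωB97M-V/def2-TZVP//B3LYP-D3(BJ)/def2-SVP in the gas phase. Going from electronic energy to enthalpy at B3LYP-D3(BJ)/def2-SVP in the gas phase moves the barrier, counted from the separated molecules, by 0.2 kcal/mol, which counts as about the same.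

The next kind is free energy, where the calculation has a 37.4 kcal/mol barrier in free energy (harmonic, 1 atm) above the separated molecules at ωB97M-V/def2-TZVP//B3LYP-D3(BJ)/def2-SVP in the gas phase. Going from electronic energy to free energy (harmonic, 1 atm) at B3LYP-D3(BJ)/def2-SVP in the gas phase raises the barrier, counted from the separated molecules, by 13.1 kcal/mol. The treatment of the low modes then brings a 38.8 kcal/mol barrier in free energy (low modes after Grimme, 1 atm) above the separated molecules at ωB97M-V/def2-TZVP//B3LYP-D3(BJ)/def2-SVP in the gas phase. With the standard state changed, we have a 35.5 kcal/mol barrier in free energy (harmonic, 1 M) above the separated molecules at ωB97M-V/def2-TZVP//B3LYP-D3(BJ)/def2-SVP in the gas phase. Both choices at once give a 36.9 kcal/mol barrier in free energy (low modes after Grimme, 1 M) above the separated molecules at ωB97M-V/def2-TZVP//B3LYP-D3(BJ)/def2-SVP in the gas phase.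

Last comes the level of theory, on unchanged geometries. With the saddle point and the minima on both sides kept as optimised at B3LYP-D3(BJ)/def2-SVP, the barrier in electronic energy above the separated molecules in the gas phase comes to 18.4 kcal/mol at B3LYP-D3(BJ)/def2-SVP, 24.9 kcal/mol at M06-2X/6-311+G(d,p), 22.9 kcal/mol at ωB97X-D/def2-SVP and 24.4 kcal/mol at ωB97M-V/def2-TZVP. In electronic energy in the gas phase, the change from B3LYP-D3(BJ)/def2-SVP to M06-2X/6-311+G(d,p)//B3LYP-D3(BJ)/def2-SVP raises the barrier, counted from the separated molecules, by 6.5 kcal/mol; in electronic energy in the gas phase, the change from B3LYP-D3(BJ)/def2-SVP to ωB97X-D/def2-SVP//B3LYP-D3(BJ)/def2-SVP raises the barrier, counted from the separated molecules, by 4.5 kcal/mol.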